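`O=[c:7]1[o:5][n:4][c:8](-[c:2]2ccccc2Br)[o:3]1>>O=[C:7]=[O:5].Brc1cccc[c:2]1[N:4]=[C:8]=[O:3]`

`O=[c:7]1[o:5][n:4][c:8](-[c:2]2ccccc2C(F)F)[o:3]1>>O=[C:7]=[O:5].FC(F)c1cccc[c:2]1[N:4]=[C:8]=[O:3]`

Each of the two reactions drawn here, read from left to right, is a loss of carbon dioxide from a dioxazolone to an isocyanate (the Lossen type).

The bromo member and the difluoromethyl member start from the same five-membered dioxazolone ring, built from two oxygen atoms, one nitrogen atom and two carbon atoms. In both, the ring runs from C7 through O5, N4, C8 and O3 back to C7. C7 carries an exocyclic carbonyl oxygen, and C8 carries a benzene ring through its carbon C2. The bond changes are also shared: C2-N4 forms, while C2-C8, N4-O5 and C7-O3 break. C8-O3 rises to a double bond, and O5-C7 rises to a double bond. The one group that differs stands on the benzene ring, on the carbon next to C2. The bromo member has a bromine atom there, and the difluoromethyl member has a difluoromethyl group. No bond to that ring carbon forms or breaks, whereas C2 beside it exchanges C8 for N4. The group therefore stands next to a reacting atom. C7, O5 and the exocyclic oxygen make up the carbon dioxide that both reactions release. N4, C8 and O3 make up an isocyanate group on C2, and the neighbouring carbon in each product still bears the group of its member.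

Which barrier is the lower is said only for gaps over 1.0 kcal/mol; one set of geometries, from B3LYP-D3(BJ)/def2-SVP, serves both kinds of energy, and the harmonic frequencies come from there too; both members' barriers are counted from the reactant at its lowest located minimum; every barrier below is computed at B3LYP-D3(BJ)/def2-SVP in the gas phase; for the free energies every molecule counts as an ideal gas at 1 atm and 298.15 K.

In electronic energy the calculation gives 38.8 kcal/mol for the bromo member and 40.1 kcal/mol for the difluoromethyl member; the bromo member's is the lower by 1.3 kcal/mol.

For the bromo member the barrier in free energy is 34.8 kcal/mol, for the difluoromethyl member it is 35.8 kcal/mol: the two lie 1.0 kcal/mol apart, too close to call.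

With the change of the kind of energy the bromo member's barrier moves by -4.0 kcal/mol and the difluoromethyl member's by -4.3 kcal/mol: the gap (the difluoromethyl member's barrier less the bromo member's) goes from +1.3 kcal/mol to +1.0 kcal/mol and so moves by 0.3 kcal/mol.

With 269 pairs of 190 reactions of this class counted, a single barrier moves by a median of 4.3 kcal/mol, the gap of a pair by a median of 0.2 kcal/mol, signs left aside; eight of ten gaps stay within 0.5 kcal/mol; among the 63 pairs with a called gap in electronic energy the order is the same in free energy for 36, the other way round for none and too close to call for 27; the count takes in this pair too.

If a further pair of this class is in question, the gap in electronic energy stands for the gap in free energy, give or take 0.5 kcal/mol in eight cases of ten; a single barrier is another matter: its median move, 4.3 kcal/mol, is at least twice the gap's, 0.2 kcal/mol; none of these numbers says how accurate the harmonic treatment is.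

The gap of this pair moves by 0.3 kcal/mol, which lies within the 0.5 kcal/mol that covers eight cases of ten; the bromo member has the lower barrier in electronic energy; in free energy the two are too close to call.

How often such an estimate holds was counted on some computed cases of the class; for further cases it may hold less often.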